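`COC(=O)[C:8]1=[CH:3][CH:6]=[CH:4][CH2:2][S:7]1>>COC(=O)[C:8](/[CH:3]=[CH:6]\[CH:4]=[CH2:2])=[S:7]`

`CCO[C:8]1=[CH:3][CH:6]=[CH:4][CH2:2][S:7]1>>CCO[C:8](/[CH:3]=[CH:6]\[CH:4]=[CH2:2])=[S:7]`

One class holds both reactions shown: taken from left to right as drawn, either one is a six-electron ring opening of a 2H-thiopyran, in which the bond from sulfur to the saturated ring carbon breaks, to an open-chain thiocarbonyl compound with a cis middle double bond.

The single change between the two reactions lies on C8: the methoxycarbonyl member carries a methoxycarbonyl group there, bound through its carbonyl carbon, and the ethoxy member carries an ethoxy group, bound through its oxygen. The left-hand side of each reaction is a six-membered ring with one sulfur atom. Its atoms run from S7 through C8, C3, C6, C4 and C2 back to S7, and C2 is a methylene carbon. The right-hand side of each reaction is an open chain in which S7 is a thiocarbonyl sulfur at one end and C2 a methylene carbon at the other. For both members, S7-C2 breaks. S7-C8 rises to a double bond, C6-C3 rises to a double bond and C2-C4 rises to a double bond. C3-C8 drops to a single bond and C4-C6 drops to a single bond. On both sides the changed group sits directly on C8, an atom whose bonds change. On the left-hand side C8 is the ring carbon bonded to S7, and on the right-hand side it is the carbon of the thiocarbonyl group.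

For both members the reaction energy is taken between the reactant and the product, each at its lowest located minimum, right-hand side less left-hand side; only the level changes; the reaction energies stay electronic and in the gas phase; lower means more negative or less positive, and a lower member is named only where the two differ by more than 1.0 kcal/mol; the structures of reactants and products were optimised once, at B3LYP-D3(BJ)/def2-SVP, and both levels use them.

The reaction energies at M06-2X/def2-TZVP are 24.2 kcal/mol (the methoxycarbonyl member) and 5.7 kcal/mol (the ethoxy member); the ethoxy member's reaction energy is the lower of the two, by 18.5 kcal/mol.

The methoxycarbonyl member's reaction energy at ωB97M-V/def2-TZVP amounts to 25.3 kcal/mol, the ethoxy member's to 6.4 kcal/mol, so that the ethoxy member lies 18.9 kcal/mol lower.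

Subtracting the methoxycarbonyl member's reaction energy from the ethoxy member's gives the energy of a formal exchange: the ethoxy member's reaction forwards, the methoxycarbonyl member's backwards.

The shifts from M06-2X/def2-TZVP to ωB97M-V/def2-TZVP are +1.1 kcal/mol (the methoxycarbonyl member) and +0.7 kcal/mol (the ethoxy member); the difference between the two changes by 0.4 kcal/mol, from -18.5 kcal/mol to -18.9 kcal/mol.

From 242 reactions of this class 263 pairs were formed and counted: one reaction energy shifts by 1.4 kcal/mol and a pair's difference by 0.3 kcal/mol (median sizes); in eight pairs out of ten the difference changes by 0.5 kcal/mol at most; ranking is possible at M06-2X/def2-TZVP for 221 pairs: at ωB97M-V/def2-TZVP the ranking comes out the same in 217, opposite in none, too close to call in 4; the pairs counted for the class include this pair.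

Given a further pair from this class, take the difference as it stands at M06-2X/def2-TZVP and use that value at ωB97M-V/def2-TZVP: eight pairs out of ten stay within 0.5 kcal/mol; the ranking is kept in 217 of 221 ranked pairs; for a single reaction energy the median shift is 1.4 kcal/mol: at least twice a difference's 0.3 kcal/mol; the counts compare one setting with the other and give no verdict on either level.

In this pair the difference changes by 0.4 kcal/mol, within the rule's 0.5 kcal/mol; and the ethoxy member keeps the lower reaction energy from M06-2X/def2-TZVP to ωB97M-V/def2-TZVP.

How often such an estimate holds was counted on some computed cases of the class; for further cases it may hold less often.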